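Look at the alkene as drawn, `C[C:6](CC#N)=[CH2:2]`. Its double bond joins C2 to C6. C2 is a bare methylene end, while C6 carries two groups, a methyl group and a cyanomethyl group, and one methylene stands between C6 and the cyano group. Opposite it we draw nitrous oxide, `[N-:9]=[N+:3]=[O:4]`, a chain of three atoms with N3 in the middle, a formal plus charge on N3 and a formal minus charge on N9. O4 is the other end of the chain.

We have two ends on the chain and two ends on the double bond. The reacting atoms can pair in two ways, and each way gives a five-membered ring.

The first way is the substituted carbon at nitrogen path, `[N-:9]=[N+:3]=[O:4].C[C:6](CC#N)=[CH2:2]>>C[C@:6]1(CC#N)[N:9]=[N:3][O:4][CH2:2]1`, with the product `C[C@@:6]1(CC#N)[CH2:2][O:4][N:3]=[N:9]1`. Here O4-C2 forms and N9-C6 forms. In the same step C2-C6 drops to a single bond, and O4-N3 drops to a single bond as well. The second way is the substituted carbon at oxygen path, `[N-:9]=[N+:3]=[O:4].C[C:6](CC#N)=[CH2:2]>>C[C@@:6]1(CC#N)[O:4][N:3]=[N:9][CH2:2]1`, with the product `C[C@:6]1(CC#N)[CH2:2][N:9]=[N:3][O:4]1`. Here O4-C6 forms and N9-C2 forms. The same four atoms take part, with the partners swapped. C6, the carbon with the two groups, ends up on nitrogen on one path and on oxygen on the other.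

What would one expect from the structures alone? The forecaster reasoned that N9 would be the end that accepts electrons and that O4 would be the donor end. It reasoned that the methyl group would push electron density toward C2 and that C6 would best carry positive character. The forecaster thought that the cyanomethyl group would dampen this polarization and would not invert it. The forecaster argued that N9 should pair with C2 and that O4 should pair with C6. The forecaster expected that the substituted carbon at oxygen path would have the lower barrier. The forecaster reasoned that a weak dipole and a blunted polarization would keep the two barriers close to each other.

The level is ωB97M-V/def2-TZVP//B3LYP-D3(BJ)/def2-SVP in the gas phase, the energies are given in electronic energy and a barrier is counted from the separated molecules, unless something else is named. As for the order of the two barriers, the blind forecast that the substituted carbon at oxygen path would have the lower barrier holds: the barrier in electronic energy above the separated molecules at ωB97M-V/def2-TZVP//B3LYP-D3(BJ)/def2-SVP in the gas phase on the substituted carbon at oxygen path, 28.7 kcal/mol, is lower than that on the substituted carbon at nitrogen path, 30.5 kcal/mol. The blind forecast of 2.0 kcal/mol for the gap by which the substituted carbon at oxygen path would lie below the other, both barriers taken in electronic energy above the separated molecules at ωB97M-V/def2-TZVP//B3LYP-D3(BJ)/def2-SVP in the gas phase, came out 0.2 kcal/mol too large, which counts as a hit.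

Now we go to the transition states, where on each path the reacting atoms form a ring of five atoms. For what comes next, the bond orders are of Wiberg's kind, in the IAO basis, at B3LYP-D3(BJ)/def2-SVP.

We begin with the path that joins C6 to N9. O4-C2 has made 38% of its change in bond order at the transition state of the substituted carbon at nitrogen path, and N9-C6 has made 43% of its change in bond order. The transition state of the substituted carbon at nitrogen path is central, and we note a synchronicity of 0.94 at the transition state of the substituted carbon at nitrogen path there.

Now the path that joins C6 to O4. O4-C6 has made 33% of its change in bond order at the transition state of the substituted carbon at oxygen path, and N9-C2 has made 47% of its change in bond order. The transition state of the substituted carbon at oxygen path is early, and here we note a synchronicity of 0.83 at the transition state of the substituted carbon at oxygen path.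

Where does that leave the two transition states against each other? The substituted carbon at oxygen path is favoured over the substituted carbon at nitrogen path, of the paths computed: the barrier in electronic energy above the separated molecules at ωB97M-V/def2-TZVP//B3LYP-D3(BJ)/def2-SVP in the gas phase of the substituted carbon at oxygen path lies 1.8 kcal/mol below that of the substituted carbon at nitrogen path.

How far have the forming bonds come when we set the two paths side by side? The mean share of their change in bond order that the two forming bonds have made at the transition state of the substituted carbon at nitrogen path, 41%, and that at the transition state of the substituted carbon at oxygen path, 40%, are about the same. And how evenly do the two forming bonds move on each path? The synchronicity at the transition state of the substituted carbon at oxygen path, 0.83, is smaller than that at the transition state of the substituted carbon at nitrogen path, 0.94.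

Now the two five-membered rings on the product side. The reaction energy in electronic energy between the separate, relaxed molecules of the two sides at ωB97M-V/def2-TZVP//B3LYP-D3(BJ)/def2-SVP in the gas phase on the substituted carbon at oxygen path, -13.4 kcal/mol, is lower than that on the substituted carbon at nitrogen path, -11.4 kcal/mol.

We finish with the barriers at the level that gave the geometries. The barrier in electronic energy above the separated molecules at B3LYP-D3(BJ)/def2-SVP in the gas phase on the substituted carbon at nitrogen path, 25.1 kcal/mol, is higher than that on the substituted carbon at oxygen path, 23.2 kcal/mol.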